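Good morning, everyone: begin with the ring of atoms in which the bonds change, and take it from the drawing of the step: `CO[C:2](=[CH2:5])[O:8][CH2:4][C:9](c1cccc([N+](=O)[O-])c1)=[CH2:1]>>CO[C:2]([CH2:5][CH2:1][C:9](c1cccc([N+](=O)[O-])c1)=[CH2:4])=[O:8]`.

Which atoms belong to that ring? Put your finger on C5 in the reactant and walk along the labels. C5 is double-bonded to C2, C2 is singly bonded to O8, O8 to C4 and C4 to C9, and C9 is double-bonded to C1. In the reactant, you see an open chain of six atoms with C5 and C1 at its ends.

Now look at the product. C5-C1 forms and O8-C4 breaks. C2-O8 rises to a double bond, and so does C4-C9. C5-C2 drops to a single bond, and so does C9-C1.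

As drawn, from left to right, this step is a Claisen-type [3,3]-sigmatropic rearrangement of an allyl vinyl or allyl aryl ether, sulfide or amine.

At the saddle point, those six reacting atoms form a ring with a chair shape. That saddle point and the minima on both sides were optimised at B3LYP-D3(BJ)/def2-SVP in the gas phase, and every other level in today's case is a single point on those geometries.

So what is open? How high is the barrier, what is the reaction energy, and how far do these numbers differ from level to level?

What follows is electronic energy at B3LYP-D3(BJ)/def2-SVP in the gas phase, with each barrier counted from the reactant at its lowest located minimum, wherever nothing else is named.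

Start with the level of the geometry itself, where the calculation gives a 20.3 kcal/mol barrier at B3LYP-D3(BJ)/def2-SVP in the gas phase, in electronic energy, above the reactant at its lowest located minimum. Beside it stands a reaction energy of -34.3 kcal/mol at B3LYP-D3(BJ)/def2-SVP in the gas phase, in electronic energy, between the reactant and the product, each at its lowest located minimum.

Now keep the basis set and take away the dispersion term. What do you get? On the same geometries, you get a 20.7 kcal/mol barrier at B3LYP/def2-SVP//B3LYP-D3(BJ)/def2-SVP in the gas phase, in electronic energy, above the reactant at its lowest located minimum. For the overall step, you get a reaction energy of -34.7 kcal/mol at B3LYP/def2-SVP//B3LYP-D3(BJ)/def2-SVP in the gas phase, in electronic energy, between the reactant and the product, each at its lowest located minimum. How large is the dispersion term's share? At B3LYP-D3(BJ)/def2-SVP, in electronic energy, the D3(BJ) dispersion term moves the barrier, counted from the reactant at its lowest located minimum, by 0.4 kcal/mol: the two values count as about the same.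

Next, put the dispersion term back and change the basis set. What comes out this time? On those geometries, the calculation yields an 18.5 kcal/mol barrier at B3LYP-D3(BJ)/def2-TZVP//B3LYP-D3(BJ)/def2-SVP in the gas phase, in electronic energy, above the reactant at its lowest located minimum. For the overall step, you have a reaction energy of -35.2 kcal/mol at B3LYP-D3(BJ)/def2-TZVP//B3LYP-D3(BJ)/def2-SVP in the gas phase, in electronic energy, between the reactant and the product, each at its lowest located minimum. And against the geometry's own level? In electronic energy in the gas phase, the change from B3LYP-D3(BJ)/def2-SVP to B3LYP-D3(BJ)/def2-TZVP//B3LYP-D3(BJ)/def2-SVP lowers the barrier, counted from the reactant at its lowest located minimum, by 1.8 kcal/mol.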